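A: Start with the bonds. In `C[C:6](=[CH2:2])[O:7][CH2:8]/[CH:3]=[CH:5]/c1ccncc1` the bond C2-C5 forms and the bond O7-C8 breaks. That joins the methylene end of the vinyl ether to the carbon that bears the pyridyl ring, and it frees the allylic carbon from oxygen.

B: And the four bonds between them?

A: They can be read off the drawing. C6-O7 rises to a double bond and C8-C3 rises to a double bond. C2-C6 drops to a single bond and C3-C5 drops to a single bond. The product is the ketone `C[C:6]([CH2:2][C@H:5](c1ccncc1)[CH:3]=[CH2:8])=[O:7]`, with a terminal vinyl group and a new stereocentre at C5.

B: So all six labelled atoms take part. What shape do they take at the saddle point?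

A: There the reacting atoms form a ring of six atoms, a chair. The geometries of the saddle point and of the minima on both sides were optimised at B3LYP-D3(BJ)/def2-SVP in the gas phase.

B: Then to the energies. How high is the barrier, and how far does the number differ when other levels are evaluated on these structures? State your convention before any value.

A: Here it is: what follows is electronic energy at B3LYP-D3(BJ)/def2-SVP in the gas phase wherever nothing else is named, with each barrier counted from the reactant at its lowest located minimum. For the geometry's own level the climb comes out as a 27.8 kcal/mol barrier in electronic energy above the reactant at its lowest located minimum at B3LYP-D3(BJ)/def2-SVP in the gas phase. The step as a whole has a -13.7 kcal/mol reaction energy in electronic energy between the separate, relaxed molecules of the two sides at B3LYP-D3(BJ)/def2-SVP in the gas phase.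

B: Keep that functional and exchange the basis set. What does the saddle point cost then?

A: The single points yield a 25.6 kcal/mol barrier in electronic energy above the reactant at its lowest located minimum at B3LYP-D3(BJ)/6-31G(d)//B3LYP-D3(BJ)/def2-SVP in the gas phase. As for the shift, going from B3LYP-D3(BJ)/def2-SVP to B3LYP-D3(BJ)/6-31G(d)//B3LYP-D3(BJ)/def2-SVP, in electronic energy in the gas phase, lowers the barrier, counted from the reactant at its lowest located minimum, by 2.2 kcal/mol. For the two sides I find a -14.7 kcal/mol reaction energy in electronic energy between the separate, relaxed molecules of the two sides at B3LYP-D3(BJ)/6-31G(d)//B3LYP-D3(BJ)/def2-SVP in the gas phase.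

B: Next the second functional, with that same basis set.

A: That calculation has a 33.9 kcal/mol barrier in electronic energy above the reactant at its lowest located minimum at M06-2X/6-31G(d)//B3LYP-D3(BJ)/def2-SVP in the gas phase. Against the starting level, going from B3LYP-D3(BJ)/def2-SVP to M06-2X/6-31G(d)//B3LYP-D3(BJ)/def2-SVP, in electronic energy in the gas phase, raises the barrier, counted from the reactant at its lowest located minimum, by 6.1 kcal/mol. Its reaction energy is a -14.0 kcal/mol reaction energy in electronic energy between the separate, relaxed molecules of the two sides at M06-2X/6-31G(d)//B3LYP-D3(BJ)/def2-SVP in the gas phase.

B: And with its other basis set?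

A: Then the result is a 33.0 kcal/mol barrier in electronic energy above the reactant at its lowest located minimum at M06-2X/6-311+G(d,p)//B3LYP-D3(BJ)/def2-SVP in the gas phase. In terms of the shift, going from B3LYP-D3(BJ)/def2-SVP to M06-2X/6-311+G(d,p)//B3LYP-D3(BJ)/def2-SVP, in electronic energy in the gas phase, raises the barrier, counted from the reactant at its lowest located minimum, by 5.2 kcal/mol. Between the two sides lies a -15.1 kcal/mol reaction energy in electronic energy between the separate, relaxed molecules of the two sides at M06-2X/6-311+G(d,p)//B3LYP-D3(BJ)/def2-SVP in the gas phase.

B: One level remains, the one that shares its basis set with the geometry. What does it say?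

A: It comes to a 34.7 kcal/mol barrier in electronic energy above the reactant at its lowest located minimum at ωB97X-D/def2-SVP//B3LYP-D3(BJ)/def2-SVP in the gas phase, with a -16.5 kcal/mol reaction energy in electronic energy between the separate, relaxed molecules of the two sides at ωB97X-D/def2-SVP//B3LYP-D3(BJ)/def2-SVP in the gas phase.

B: And its shift against the level of the geometry?

A: For this one, going from B3LYP-D3(BJ)/def2-SVP to ωB97X-D/def2-SVP//B3LYP-D3(BJ)/def2-SVP, in electronic energy in the gas phase, raises the barrier, counted from the reactant at its lowest located minimum, by 6.9 kcal/mol.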